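`C[Si](C)(C)/[CH:9]=[CH:7]/[CH:1]=[CH:3]\[CH:2]=[CH:10]/[CH:4]=[CH2:5]`

The bond to make is C5-C9, the one new link in `C[Si](C)(C)/[CH:9]=[CH:7]/[CH:1]=[CH:3]\[CH:2]=[CH:10]/[CH:4]=[CH2:5]>>C[Si](C)(C)[C@@H:9]1[CH2:5]\[CH:4]=[CH:10]/[CH:2]=[CH:3]\[CH:1]=[CH:7]/1`. No bond comes apart outright; the double bonds shift along the chain instead. Reading the drawing from end to end, C4-C10, C2-C3 and C1-C7 rise to a double bond, while C5-C4, C10-C2, C3-C1 and C7-C9 drop to a single bond. The product is a ring of eight carbons with three double bonds.

Now the groups. C5 is a plain methylene end, carrying hydrogens alone. C9 bears the trimethylsilyl group, so the silicon sits directly on a reacting atom, and C9 ends up as a ring carbon with a defined stereocentre.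

As somebody planning to use this closure, I have four questions. How close are the two ends at the saddle point? How far has the new bond come, and where do the bonds along the chain stand by then? Does either end pick up charge as they meet? And how high is the climb?

Take the saddle point, which has a single imaginary frequency of 257i cm-1. The optimised structure has C5-C9 measuring 2.34 Å at the transition state, set against C5-C9 measuring 1.54 Å at the product end of the path. By bond order is meant the Wiberg bond order in the IAO basis, by charge the IAO charge, at B3LYP-D3(BJ)/def2-SVP. The new link carries a bond order of 0.29 for C5-C9 at the transition state, and C5-C9 stands at 25% of its change in bond order. On the bonds heading for double, the calculation shows a bond order of 1.34 for C4-C10, a bond order of 1.35 for C2-C3 and a bond order of 1.35 for C1-C7. The bonds beside the closing ends show a bond order of 1.54 for C5-C4 and a bond order of 1.52 for C7-C9. The inner pair heading for single has a bond order of 1.49 for C10-C2 and a bond order of 1.49 for C3-C1. The transition state is early.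

Then the charge at the two ends. For C5 the calculation sets -0.25 e on C5 at the reactant end of the path beside -0.24 e on C5 at the transition state. For C9 the pair is -0.39 e on C9 at the reactant end of the path and -0.38 e on C9 at the transition state.

That leaves the energy. As drawn, from left to right, this step is an 8 pi electrocyclic ring closure of an octatetraene. The overall barrier would be counted from the lowest conformer of the tetraene; the reactant end of the computed path is a coiled form of the chain that lies above that conformer, so a height counted from that end is smaller and is not the overall barrier of the reaction. For the climb, unless something else is named, barriers are counted from the minimum at the reactant end of the path and given in electronic energy, in the gas phase, at ωB97X-D/def2-TZVP//B3LYP-D3(BJ)/def2-SVP. In the calculation, closing the ring faces a 4.7 kcal/mol barrier in electronic energy above the minimum at the reactant end of the path at ωB97X-D/def2-TZVP//B3LYP-D3(BJ)/def2-SVP in the gas phase. And with a continuum around the molecule? Going from the gas phase to the SMD (solvation model based on density) continuum model of acetonitrile at B3LYP-D3(BJ)/def2-SVP, in electronic energy, moves the barrier, counted from the minimum at the reactant end of the path, by 0.2 kcal/mol: the two values count as about the same. The step ends at a reaction energy of -20.7 kcal/mol in electronic energy between the minima at the two ends of the path at ωB97X-D/def2-TZVP//B3LYP-D3(BJ)/def2-SVP in the gas phase.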